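How high is the barrier of this step, and how much does the number depend on the level of theory?

Begin with the ring of atoms in which the bonds change, and read it off the drawn step: `C[C:5]1=[C:1](Cl)[CH2:6][O:9][S@:4](=O)[CH2:8]1>>C[C:5]([C:1](Cl)=[CH2:6])=[CH2:8].O=[S:4]=[O:9]`. On the left, S4, C8, C5, C1, C6 and O9 are joined in a ring of six atoms. C5 carries the methyl group, C1 carries the chlorine, and a double bond joins C5 and C1. S4 holds a second oxygen outside the ring. On the right the ring is gone, so trace the bonds one at a time. C8-S4 breaks and C6-O9 breaks. C8-C5 rises to a double bond, and so does C1-C6. C5-C1 drops to a single bond. O9-S4 rises to a double bond, which leaves `O=S=O` beside the diene `C=C(C)C(=C)Cl`.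

The step drawn here, read from left to right, is a retro-hetero-Diels-Alder loss of sulfur dioxide from a sultine to a diene.

The saddle point, where the reacting atoms form a ring of six atoms, was optimised at B3LYP-D3(BJ)/def2-SVP, as were the minima on both sides. Every other level is a single point on those geometries. How high does each level place the saddle point? What does each say about the two sides of the reaction? And how far does each barrier lie from the one at the geometry's own level?

Take the barriers now. Energies are given in electronic energy at B3LYP-D3(BJ)/def2-SVP in the gas phase and a barrier is counted from the reactant at its lowest located minimum, unless something else is named. The transition state computed for this step is the exo one; the endo one lies lower in energy. The starting number is a barrier of 22.9 kcal/mol at B3LYP-D3(BJ)/def2-SVP in the gas phase, in electronic energy, above the reactant at its lowest located minimum. The first single point brings a barrier of 22.1 kcal/mol at B3LYP/6-31G(d)//B3LYP-D3(BJ)/def2-SVP in the gas phase, in electronic energy, above the reactant at its lowest located minimum. Two single points then share one name and differ in basis set. The first of them brings a barrier of 32.1 kcal/mol at M06-2X/6-31G(d)//B3LYP-D3(BJ)/def2-SVP in the gas phase, in electronic energy, above the reactant at its lowest located minimum, and the second brings a barrier of 30.4 kcal/mol at M06-2X/6-311+G(d,p)//B3LYP-D3(BJ)/def2-SVP in the gas phase, in electronic energy, above the reactant at its lowest located minimum. Another such pair comes next. Its first member gives a barrier of 28.3 kcal/mol at ωB97X-D/6-311+G(d,p)//B3LYP-D3(BJ)/def2-SVP in the gas phase, in electronic energy, above the reactant at its lowest located minimum, and its second gives a barrier of 27.0 kcal/mol at ωB97X-D/def2-TZVP//B3LYP-D3(BJ)/def2-SVP in the gas phase, in electronic energy, above the reactant at its lowest located minimum.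

Now the two sides of the reaction, in the same sequence. The starting number here is a 16.5 kcal/mol reaction energy at B3LYP-D3(BJ)/def2-SVP in the gas phase, in electronic energy, between the separate, relaxed molecules of the two sides. The first single point brings an 8.8 kcal/mol reaction energy at B3LYP/6-31G(d)//B3LYP-D3(BJ)/def2-SVP in the gas phase, in electronic energy, between the separate, relaxed molecules of the two sides. The first pair brings a 20.7 kcal/mol reaction energy at M06-2X/6-31G(d)//B3LYP-D3(BJ)/def2-SVP in the gas phase, in electronic energy, between the separate, relaxed molecules of the two sides, followed by an 18.8 kcal/mol reaction energy at M06-2X/6-311+G(d,p)//B3LYP-D3(BJ)/def2-SVP in the gas phase, in electronic energy, between the separate, relaxed molecules of the two sides. The second pair brings a 13.7 kcal/mol reaction energy at ωB97X-D/6-311+G(d,p)//B3LYP-D3(BJ)/def2-SVP in the gas phase, in electronic energy, between the separate, relaxed molecules of the two sides, followed by a 7.9 kcal/mol reaction energy at ωB97X-D/def2-TZVP//B3LYP-D3(BJ)/def2-SVP in the gas phase, in electronic energy, between the separate, relaxed molecules of the two sides.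

Last, set each barrier against the one at the geometry's own level. Take the first single point: going from B3LYP-D3(BJ)/def2-SVP to B3LYP/6-31G(d)//B3LYP-D3(BJ)/def2-SVP, in electronic energy in the gas phase, moves the barrier, counted from the reactant at its lowest located minimum, by 0.8 kcal/mol: the two values count as about the same. For the first pair, going from B3LYP-D3(BJ)/def2-SVP to M06-2X/6-31G(d)//B3LYP-D3(BJ)/def2-SVP, in electronic energy in the gas phase, raises the barrier, counted from the reactant at its lowest located minimum, by 9.2 kcal/mol. Its second member is next: going from B3LYP-D3(BJ)/def2-SVP to M06-2X/6-311+G(d,p)//B3LYP-D3(BJ)/def2-SVP, in electronic energy in the gas phase, raises the barrier, counted from the reactant at its lowest located minimum, by 7.5 kcal/mol. For the second pair, going from B3LYP-D3(BJ)/def2-SVP to ωB97X-D/6-311+G(d,p)//B3LYP-D3(BJ)/def2-SVP, in electronic energy in the gas phase, raises the barrier, counted from the reactant at its lowest located minimum, by 5.4 kcal/mol. Its second member closes the list: going from B3LYP-D3(BJ)/def2-SVP to ωB97X-D/def2-TZVP//B3LYP-D3(BJ)/def2-SVP, in electronic energy in the gas phase, raises the barrier, counted from the reactant at its lowest located minimum, by 4.1 kcal/mol.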